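`C[C:8]1(C)[O:3][CH:2]=[C:6]1Oc1ccccc1>>C[C:8](C)=[C:6](Oc1ccccc1)[CH:2]=[O:3]`

`CCC(=O)[C:6]1=[CH:2][O:3][C:8]1(C)C>>CCC(=O)[C:6]([CH:2]=[O:3])=[C:8](C)C`

The two reactions shown share their class: either one, taken from left to right as drawn, is a four-electron ring opening of a 2H-oxete.

The group on C6 is the single change between the two structures: the phenoxy member bears a phenoxy group there, the propanoyl member a propanoyl group. On the left-hand side of each reaction stands a four-membered ring of one oxygen and three carbons. Its atoms run O3, C2, C6, C8 around the ring; C2 carries a hydrogen and is doubly bonded to C6, and C8 carries two methyl groups. On the right-hand side of each reaction the ring is gone and an open chain stands in its place. O3-C8 breaks, and no new bond joins atoms that are unbonded on the left-hand side. O3-C2 rises to a double bond, and C2 with its hydrogen and O3 makes up an aldehyde group. C6-C8 rises to a double bond. C2-C6 drops to a single bond. The phenoxy group is joined to C6 through its ether oxygen, the propanoyl group through its carbonyl carbon. On both sides of each reaction the group thus stands directly on C6, an atom whose bonds change, and C6 is bonded to C2 and C8. The phenyl ring of the one group and the ethyl end of the other stand further off.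

Structures are not part of the comparison: reactants and products are those optimised at B3LYP-D3(BJ)/def2-SVP for both levels; reaction energies are ranked with their signs, the more negative being the lower, and not ranked at 1.0 kcal/mol or less apart; a reaction energy is, for both members, the difference between the reactant and the product, each at its lowest located minimum, left-hand side subtracted from right-hand side; gas phase and electronic energy are common to the four reaction energies.

Taken at M06-2X/def2-TZVP, the reaction energy is -24.9 kcal/mol in the phenoxy member's case and -13.4 kcal/mol in the propanoyl member's, so that the phenoxy member lies 11.5 kcal/mol lower.

At ωB97M-V/def2-TZVP, -25.2 kcal/mol is computed as the reaction energy of the phenoxy member, -12.9 kcal/mol as that of the propanoyl member, so that the phenoxy member lies 12.3 kcal/mol lower.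

Run the propanoyl member's reaction forwards and the phenoxy member's backwards, on paper: the energy of that exchange is the propanoyl member's reaction energy less the phenoxy member's.

Putting ωB97M-V/def2-TZVP in place of M06-2X/def2-TZVP shifts the phenoxy member's reaction energy by -0.3 kcal/mol and the propanoyl member's by +0.5 kcal/mol; the difference was +11.5 kcal/mol and becomes +12.3 kcal/mol: a change of 0.8 kcal/mol.

For this class the count runs over 368 pairs, which draw on 264 reactions: the median shift of a reaction energy is 0.3 kcal/mol in size, the median change of a difference 0.4 kcal/mol; eight in ten differences change by 0.8 kcal/mol or less; of 296 pairs with a lower member at M06-2X/def2-TZVP, that member is still the lower at ωB97M-V/def2-TZVP in 280, the other one in none, and the call is too close in 16; that count includes this pair.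

If a further pair from the class is to be judged, the difference at M06-2X/def2-TZVP serves as the estimate at ωB97M-V/def2-TZVP, to within 0.8 kcal/mol eight times out of ten; of the 296 ranked pairs the ranking survives in 280; here the difference is no steadier than a single reaction energy, whose median shift is 0.3 kcal/mol against 0.4 kcal/mol; what is measured is the change of level, not the error of either level.

This pair: a change of 0.8 kcal/mol in the difference, within the 0.8 kcal/mol that covers eight pairs in ten; the phenoxy member stays the lower member, at M06-2X/def2-TZVP and at ωB97M-V/def2-TZVP.

How often such an estimate holds was counted on some computed cases of the class; for further cases it may hold less often.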